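`[O:7]=[CH2:3].C[C:6](C[CH3:1])=[CH2:8]`

Three bonds to make, C1-C6, O7-H1 and C3-C8, and one to break, C1-H1, in `[O:7]=[CH2:3].C[C:6](C[CH3:1])=[CH2:8]>>C[C:6]1([CH2:8][CH2:3][OH:7])C[CH2:1]1`. Plain structures: `C=O` plus `C=C(C)CC` giving `CC1(CCO)CC1`.

Reading the labels: C3 and O7 are the carbonyl carbon and oxygen of the small partner. In the other partner, C6 and C8 are the two alkene carbons, C8 being the methylene end, and C6 also bears a methyl group and an ethyl group. C1 is the terminal carbon of that ethyl group, and H1 is one of its hydrogens. C3-O7 drops to a single bond, and C6-C8 drops to a single bond. C1 and C6 are linked through one unlabelled methylene, so C1-C6 closes a ring of three carbons, a cyclopropane with the methyl group on C6. The new bond C3-C8 and the new bond O7-H1 leave a two-carbon chain on C6 ending in a hydroxyl group. The reacting atoms C1, H1, O7, C3, C8 and C6 form a ring of six at the transition state.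

Open questions for myself. How high is the barrier? Where does the transition state lie? Do the bonds change together or one after the other?

Conventions to keep in mind: barriers are counted from the complex of the two partners; unless something else is named they are given in electronic energy, in the gas phase, at B3LYP-D3(BJ)/def2-SVP. The bond orders are of Wiberg's kind, in the IAO basis.

Going along the path from the reactant end, the place to stop is the top of the climb. What to look at there: H1 between C1 and O7, and the two carbon-carbon contacts C3-C8 and C1-C6. In the calculation, at 54% of the stretch of the path in which the bonds change the electronic energy at B3LYP-D3(BJ)/def2-SVP in the gas phase is 46.4 kcal/mol above the complex of the two partners, with C1-C6 at 2.11 Å (bond order 0.30), O7-H1 at 1.34 Å (0.32), C3-C8 at 1.71 Å (0.74), C1-H1 at 1.27 Å (0.57). The calculation assigns this saddle point a barrier in electronic energy above the complex of the two partners at B3LYP-D3(BJ)/def2-SVP in the gas phase that comes to 46.4 kcal/mol. Right beside it stands a barrier in electronic energy above the complex of the two partners at ωB97M-V/def2-TZVP//B3LYP-D3(BJ)/def2-SVP in the gas phase that comes to 50.5 kcal/mol.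

On the place of the transition state, the transition state lies at 54% of the stretch of the path in which the bonds change, and judged by how far the bond changes have come, the transition state is central.

Which of the new carbon-carbon bonds has come further at that point? C3-C8 is further along than C1-C6 at the transition state. And H1, passing from C1 to O7: how do its two bonds compare there? At the transition state, C1-H1 and O7-H1 are about equally far along.

Now the sequence. The path has a single stage. Within it, along the path C1-C6 lags behind C3-C8, along the path O7-H1 lags behind C3-C8, and along the path C3-C8 changes before C1-H1. In numbers, C3-C8 reaches half of its change at 40% of the stretch of the path in which the bonds change, while C1-C6 reaches half of its change at 60% of that stretch. For H1, C1-H1 reaches half of its change at 57% of that stretch, and O7-H1 reaches half of its change at 57% of that stretch.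

Next thing to look at: C1-C6 as the three-carbon ring closes, and the former H1 on O7. Then, at 98% of the stretch of the path in which the bonds change the electronic energy at B3LYP-D3(BJ)/def2-SVP in the gas phase is 6.7 kcal/mol above the complex of the two partners, with C1-C6 at 1.70 Å (bond order 0.87), O7-H1 at 0.96 Å (0.80), C3-C8 at 1.55 Å (0.99), C1-H1 at 1.85 Å (0.05). At 98% of that stretch the path is not yet at its end: the energy there lies 14.2 kcal/mol above the minimum at the product end of the path. The calculation gives a reaction energy in electronic energy between the minima at the two ends of the path at B3LYP-D3(BJ)/def2-SVP in the gas phase that comes to -7.5 kcal/mol.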